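The structures come first: `Cl[C:3]1=[CH:8][CH:2]=[CH:4]C1.CC(=O)OC[CH:6]=[O:1]>>CC(=O)OC[C@@H:6]1[C@@:3]2(Cl)C[C@H:4]([CH:2]=[CH:8]2)[O:1]1`. Chlorine sits on C3, one end of the diene unit in the five-membered ring, and C4, the other end, carries hydrogen. A ring methylene joins C3 and C4. C6 is the aldehyde carbon, it bears the acetoxymethyl group, and O1 is its carbonyl oxygen. C3-C6 and C4-O1 are the new bonds. C6-O1 drops to a single bond, as do C3-C8 and C2-C4, while C8-C2 rises to a double bond.

As drawn, from left to right, this step is a hetero-Diels-Alder reaction of a diene with a heterodienophile.

From the structures alone, the step should be slow. The forecaster thought that the aldehyde would be a weak dienophile with a strong carbon-oxygen pi bond. The forecaster reasoned that the chlorine on C3 would withdraw electron density from the diene and would weaken its donation to the carbonyl carbon. For the overall energy, the forecaster reasoned that exchanging the two pi bonds for two sigma bonds in a bridged skeleton would run downhill by less than in an all-carbon cycloaddition.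

At the saddle point of the calculation, the reacting atoms form a ring of six atoms, and the arrangement is endo for the acetoxymethyl group. What follows is electronic energy at ωB97M-V/def2-TZVP on geometries from B3LYP-D3(BJ)/def2-SVP in the gas phase, with each barrier counted from the separated molecules, wherever nothing else is named.

On this convention the saddle point stands at a barrier of 17.2 kcal/mol above the separated molecules, in electronic energy at ωB97M-V/def2-TZVP//B3LYP-D3(BJ)/def2-SVP in the gas phase. The blind forecast of 28.0 kcal/mol for the barrier in electronic energy above the separated molecules at ωB97M-V/def2-TZVP//B3LYP-D3(BJ)/def2-SVP in the gas phase was 10.8 kcal/mol too high.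

That figure is one of several for the same saddle point. Zero-point energy is the vibrational energy that a molecule retains even in its lowest vibrational state. Once it is included, the calculation shows a barrier of 19.5 kcal/mol above the separated molecules, in electronic energy with zero-point energy at ωB97M-V/def2-TZVP//B3LYP-D3(BJ)/def2-SVP in the gas phase. The next kind of energy yields a barrier of 18.6 kcal/mol above the separated molecules, in enthalpy at ωB97M-V/def2-TZVP//B3LYP-D3(BJ)/def2-SVP in the gas phase. The step then shows a barrier of 33.4 kcal/mol above the separated molecules, in free energy (harmonic, 1 atm) at ωB97M-V/def2-TZVP//B3LYP-D3(BJ)/def2-SVP in the gas phase. A separate treatment of the low modes brings a barrier of 33.9 kcal/mol above the separated molecules, in free energy (low modes after Grimme, 1 atm) at ωB97M-V/def2-TZVP//B3LYP-D3(BJ)/def2-SVP in the gas phase. A change of standard state yields a barrier of 31.5 kcal/mol above the separated molecules, in free energy (harmonic, 1 M) at ωB97M-V/def2-TZVP//B3LYP-D3(BJ)/def2-SVP in the gas phase, and with the low modes treated apart, a barrier of 32.0 kcal/mol above the separated molecules, in free energy (low modes after Grimme, 1 M) at ωB97M-V/def2-TZVP//B3LYP-D3(BJ)/def2-SVP in the gas phase.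

The count may also start elsewhere, since the two molecules can first form a complex. From that minimum the calculation has a barrier of 22.7 kcal/mol above the complex of the two partners, in electronic energy at ωB97M-V/def2-TZVP//B3LYP-D3(BJ)/def2-SVP in the gas phase. The same starting point yields a barrier of 27.0 kcal/mol above the complex of the two partners, in free energy (harmonic, 1 M) at ωB97M-V/def2-TZVP//B3LYP-D3(BJ)/def2-SVP in the gas phase. At the geometry level itself, the two zeros stand apart: counted from the complex of the two partners the barrier in electronic energy at B3LYP-D3(BJ)/def2-SVP in the gas phase is 9.0 kcal/mol higher than counted from the separated molecules. One caution: in a basis of this size each partner borrows the other's basis functions once the two are close, which lowers the complex and the transition state by a few kcal/mol against the separated molecules (basis-set superposition).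

Now for where the step leads. The path has a -4.8 kcal/mol reaction energy between the minima at the two ends of the path, in electronic energy at B3LYP-D3(BJ)/def2-SVP in the gas phase. The same path shows a -9.4 kcal/mol reaction energy between the minima at the two ends of the path, in electronic energy at ωB97M-V/def2-TZVP//B3LYP-D3(BJ)/def2-SVP in the gas phase. The free molecules give a -14.9 kcal/mol reaction energy between the separate, relaxed molecules of the two sides, in electronic energy at ωB97M-V/def2-TZVP//B3LYP-D3(BJ)/def2-SVP in the gas phase. The blind forecast of -12.0 kcal/mol for the reaction energy in electronic energy between the separate, relaxed molecules of the two sides at ωB97M-V/def2-TZVP//B3LYP-D3(BJ)/def2-SVP in the gas phase was 2.9 kcal/mol too high.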